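`N[C:7]1([N:9]=[C:1]=O)C[CH2:4]1`

Two bonds carry the step as drawn: C4-C1 forms and C7-C4 breaks. Around them, C7-N9 rises to a double bond and N9-C1 drops to a single bond. The reactant `N[C:7]1([N:9]=[C:1]=O)C[CH2:4]1` is a three-membered carbon ring in which C7 bears both an amino group and the isocyanate nitrogen N9. The methylene carbon C4 leaves C7 and is taken up by the isocyanate carbon C1, and the result is the five-membered ring of `N[C:7]1=[N:9][C:1](=O)[CH2:4]C1`, where C1 keeps its oxygen as a carbonyl group and C7 is doubly bonded to N9.

At the saddle point the reacting atoms C7, N9, C1 and C4 form a ring of four atoms. The saddle point and the minima on both sides of it were optimised at B3LYP-D3(BJ)/def2-SVP in the gas phase; every other level discussed below is a single point on those geometries.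

What does this migration cost at the level of the geometries, and how far does the figure move when the level is changed? A convention is needed to begin with: unless something else is named, an energy here is an electronic energy at B3LYP-D3(BJ)/def2-SVP in the gas phase, and a barrier is counted from the minimum at the reactant end of the path. For the climb, the calculation finds a barrier in electronic energy above the minimum at the reactant end of the path at B3LYP-D3(BJ)/def2-SVP in the gas phase that comes to 35.3 kcal/mol. Across the whole step it returns a reaction energy in electronic energy between the minima at the two ends of the path at B3LYP-D3(BJ)/def2-SVP in the gas phase that comes to -35.6 kcal/mol.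

The level closest in name omits the dispersion correction and keeps the basis set. Here the single points yield a barrier in electronic energy above the minimum at the reactant end of the path at B3LYP/def2-SVP//B3LYP-D3(BJ)/def2-SVP in the gas phase that comes to 35.9 kcal/mol, alongside a reaction energy in electronic energy between the minima at the two ends of the path at B3LYP/def2-SVP//B3LYP-D3(BJ)/def2-SVP in the gas phase that comes to -35.0 kcal/mol. As for the shift, going from B3LYP-D3(BJ)/def2-SVP to B3LYP/def2-SVP//B3LYP-D3(BJ)/def2-SVP, in electronic energy in the gas phase, moves the barrier, counted from the minimum at the reactant end of the path, by 0.7 kcal/mol, which counts as about the same.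

The remaining level differs from the geometry's own in both functional and basis set. Its single points come out with a barrier in electronic energy above the minimum at the reactant end of the path at ωB97M-V/def2-TZVP//B3LYP-D3(BJ)/def2-SVP in the gas phase that comes to 35.8 kcal/mol. The accompanying quantity is a reaction energy in electronic energy between the minima at the two ends of the path at ωB97M-V/def2-TZVP//B3LYP-D3(BJ)/def2-SVP in the gas phase that comes to -36.6 kcal/mol. Set against the starting level, going from B3LYP-D3(BJ)/def2-SVP to ωB97M-V/def2-TZVP//B3LYP-D3(BJ)/def2-SVP, in electronic energy in the gas phase, moves the barrier, counted from the minimum at the reactant end of the path, by 0.5 kcal/mol, which counts as about the same.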